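`C[Si](C)(C)/[C:8]([C:9](F)=[CH2:3])=[CH:1]/[CH3:2]`

A: Start with what is drawn, before any energy. C8 carries the trimethylsilyl group. Its neighbour C9 carries a fluorine atom and the methylene end C3. C1 is double-bonded to C8 and carries the methyl carbon C2, and H2 is one of the hydrogens on C2.

B: And the step itself?

A: It runs `C[Si](C)(C)/[C:8]([C:9](F)=[CH2:3])=[CH:1]/[CH3:2]>>C[Si](C)(C)/[C:8](=[C:9](\F)[CH3:3])[CH:1]=[CH2:2]`.

B: Which bonds have to change?

A: H2 sits on one end of the chain C2, C1, C8, C9, C3 and reaches the other end: H2-C2 breaks and H2-C3 forms. C2-C1 rises to a double bond and C8-C9 rises to a double bond, while C1-C8 and C9-C3 each drop to a single bond.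

A: As drawn, from left to right, this step is a [1,5]-sigmatropic hydrogen shift.

B: Where do the structures come from?

A: The saddle point and the minima on both sides were optimised at B3LYP-D3(BJ)/def2-SVP. Every other level is a single point on those geometries.

B: Then two things are open. How high is the barrier at each level, and what does each change of level do to it?

A: Energies are given in electronic energy at B3LYP-D3(BJ)/def2-SVP in the gas phase and a barrier is counted from the reactant at its lowest located minimum, unless something else is named.

B: Begin with the level that differs from the geometry's own in its basis set alone. What happens there?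

A: Going from B3LYP-D3(BJ)/def2-SVP to B3LYP-D3(BJ)/def2-TZVP//B3LYP-D3(BJ)/def2-SVP, in electronic energy in the gas phase, raises the barrier, counted from the reactant at its lowest located minimum, by 1.6 kcal/mol.

B: Now keep that basis set and change the functional.

A: Going from B3LYP-D3(BJ)/def2-SVP to PBE0-D3(BJ)/def2-TZVP//B3LYP-D3(BJ)/def2-SVP, in electronic energy in the gas phase, moves the barrier, counted from the reactant at its lowest located minimum, by 0.7 kcal/mol: the two values count as about the same.

B: And the remaining level, where functional and basis set both differ?

A: Going from B3LYP-D3(BJ)/def2-SVP to ωB97X-D/6-311+G(d,p)//B3LYP-D3(BJ)/def2-SVP, in electronic energy in the gas phase, raises the barrier, counted from the reactant at its lowest located minimum, by 3.6 kcal/mol.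

B: Now the barriers themselves, in that order of levels.

A: Level after level on the same structures (the saddle point and the minima on both sides, from B3LYP-D3(BJ)/def2-SVP), the barrier in electronic energy above the reactant at its lowest located minimum in the gas phase reads 33.5 kcal/mol at B3LYP-D3(BJ)/def2-SVP, 35.1 kcal/mol at B3LYP-D3(BJ)/def2-TZVP, 32.8 kcal/mol at PBE0-D3(BJ)/def2-TZVP and 37.1 kcal/mol at ωB97X-D/6-311+G(d,p).

B: What about the two ends of the step, the reactant against the product?

A: For the step as drawn, the calculation has a reaction energy that comes to -1.2 kcal/mol between the reactant and the product, each at its lowest located minimum, in electronic energy at B3LYP-D3(BJ)/def2-SVP in the gas phase. The first single point carries a reaction energy that comes to -1.2 kcal/mol between the reactant and the product, each at its lowest located minimum, in electronic energy at B3LYP-D3(BJ)/def2-TZVP//B3LYP-D3(BJ)/def2-SVP in the gas phase. The second brings a reaction energy that comes to -1.3 kcal/mol between the reactant and the product, each at its lowest located minimum, in electronic energy at PBE0-D3(BJ)/def2-TZVP//B3LYP-D3(BJ)/def2-SVP in the gas phase. The third has a reaction energy that comes to -1.4 kcal/mol between the reactant and the product, each at its lowest located minimum, in electronic energy at ωB97X-D/6-311+G(d,p)//B3LYP-D3(BJ)/def2-SVP in the gas phase.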